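`Br[C:5]#[N+:1][O-:2].C[C:8](c1ncco1)=[O:7]`

On the left, bromine sits directly on C5 of the nitrile oxide, and C8 of the ketone carries a methyl group and an oxazole ring, joined through the oxazole carbon that stands between its nitrogen and its oxygen: `Br[C:5]#[N+:1][O-:2].C[C:8](c1ncco1)=[O:7]>>C[C@@:8]1(c2ncco2)[O:2][N:1]=[C:5](Br)[O:7]1`.

As drawn, from left to right, this step is a 1,3-dipolar cycloaddition of a nitrile oxide to a carbonyl group.

One molecule, `[O-:2][N+:1]#[C:5]Br`, is bromonitrile oxide: C5, N1 and O2 stand in a row, with a triple bond between C5 and N1, a positive charge on N1 and a negative charge on O2. The other, `C[C:8](=[O:7])c1ncco1`, is a methyl ketone with a double bond between C8 and O7. The product, `C[C@@:8]1(c2ncco2)[O:2][N:1]=[C:5](Br)[O:7]1`, is one neutral molecule holding a five-membered ring of C8, O2, N1, C5 and O7. Two new bonds close that ring: C5-O7 forms, and O2-C8 forms. C5-N1 drops to a double bond, and O7-C8 drops to a single bond. The formal charges on N1 and O2 are gone from the drawing. C5 has bromine, N1 and O7 as its neighbours. C8 has four different neighbours, the methyl group, the oxazole ring, O2 and O7, and the product is drawn with one configuration at that stereocentre.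

The comparison is of electronic energies in the gas phase; by reaction energy is meant the difference between the separate, relaxed molecules of the two sides; both levels are run on one set of geometries, from B3LYP-D3(BJ)/def2-SVP.

The reaction energy of this step is -26.9 kcal/mol at B3LYP/def2-SVP, -32.2 kcal/mol at B3LYP-D3(BJ)/def2-SVP, a shift of -5.3 kcal/mol.

Over 73 counted steps of this class, the same change of level shifts the reaction energy by -5.1 kcal/mol in the median, by -5.7 kcal/mol to -4.2 kcal/mol in eight of ten; among those counted, this step lies inside that span.

As to a further step of the class, its reaction energy at B3LYP/def2-SVP less 5.1 kcal/mol stands for the one at B3LYP-D3(BJ)/def2-SVP, allowing 0.9 kcal/mol, that span's farthest reach from its median; the margin is on the shift between the two levels alone, not on how accurate either level is.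

This step by the rule: -26.9 kcal/mol less 5.1 kcal/mol comes to -32.0 kcal/mol; the calculation at B3LYP-D3(BJ)/def2-SVP has -32.2 kcal/mol, 0.2 kcal/mol away, inside the margin. With the geometries unchanged, a better level, ωB97M-V/def2-TZVP, gives this step a reaction energy of -41.5 kcal/mol.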